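Two bonds have to change in `Oc1ccc([C:2](=[CH:5]/[CH:10]=[CH2:4])/[CH:1]=[CH:9]\[CH3:8])cc1>>Oc1ccc([C:2](/[CH:5]=[CH:10]\[CH3:4])=[CH:1]/[CH:9]=[CH2:8])cc1`: H8-C4 has to form and H8-C8 has to break. Read the reactant as a chain of seven carbons, C8, C9, C1, C2, C5, C10 and C4, with a methyl end at C8 and a methylene end at C4. The aryl ring with its hydroxyl group stands on C2 on both sides. Each of C8-C9, C1-C2 and C5-C10 rises to a double bond. Each of C9-C1, C2-C5 and C10-C4 drops to a single bond. Strip the labels and both sides read `C=C/C=C(\C=C/C)c1ccc(O)cc1`, the same compound with its methyl and methylene ends swapped. As drawn, from left to right, this step is a [1,7]-sigmatropic hydrogen shift.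

The saddle point and the minima on both sides were optimised at B3LYP-D3(BJ)/def2-SVP in the gas phase; every other level here is a single point on those geometries. For anyone planning around this hydrogen move, the practical questions are plain. How high is the barrier for carrying H8 from C8 to C4? And how far does that figure differ from level to level?

What follows is electronic energy at B3LYP-D3(BJ)/def2-SVP in the gas phase wherever nothing else is named, with each barrier counted from the reactant at its lowest located minimum. At the geometry's own level, the calculation gives a barrier of 20.7 kcal/mol in electronic energy above the reactant at its lowest located minimum at B3LYP-D3(BJ)/def2-SVP in the gas phase. The first single point, with a change of basis set, yields a barrier of 21.9 kcal/mol in electronic energy above the reactant at its lowest located minimum at B3LYP-D3(BJ)/6-31G(d)//B3LYP-D3(BJ)/def2-SVP in the gas phase. Next in line comes a barrier of 24.6 kcal/mol in electronic energy above the reactant at its lowest located minimum at M06-2X/6-31G(d)//B3LYP-D3(BJ)/def2-SVP in the gas phase. The last single point yields a barrier of 25.2 kcal/mol in electronic energy above the reactant at its lowest located minimum at ωB97X-D/def2-TZVP//B3LYP-D3(BJ)/def2-SVP in the gas phase.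

What separates the two ends of the step? The geometry's own level has a reaction energy of 0.0 kcal/mol in electronic energy between the separate, relaxed molecules of the two sides at B3LYP-D3(BJ)/def2-SVP in the gas phase. The first single point has a reaction energy of 0.0 kcal/mol in electronic energy between the separate, relaxed molecules of the two sides at B3LYP-D3(BJ)/6-31G(d)//B3LYP-D3(BJ)/def2-SVP in the gas phase. The next one has a reaction energy of 0.0 kcal/mol in electronic energy between the separate, relaxed molecules of the two sides at M06-2X/6-31G(d)//B3LYP-D3(BJ)/def2-SVP in the gas phase. The last one has a reaction energy of 0.0 kcal/mol in electronic energy between the separate, relaxed molecules of the two sides at ωB97X-D/def2-TZVP//B3LYP-D3(BJ)/def2-SVP in the gas phase.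

How large is the gap between each single point and the geometry's own level? Taking the levels in the same order, set against B3LYP-D3(BJ)/def2-SVP, B3LYP-D3(BJ)/6-31G(d)//B3LYP-D3(BJ)/def2-SVP raises the barrier, counted from the reactant at its lowest located minimum, by 1.2 kcal/mol, both in electronic energy in the gas phase. For the next one, set against B3LYP-D3(BJ)/def2-SVP, M06-2X/6-31G(d)//B3LYP-D3(BJ)/def2-SVP raises the barrier, counted from the reactant at its lowest located minimum, by 3.9 kcal/mol, both in electronic energy in the gas phase. Finally, set against B3LYP-D3(BJ)/def2-SVP, ωB97X-D/def2-TZVP//B3LYP-D3(BJ)/def2-SVP raises the barrier, counted from the reactant at its lowest located minimum, by 4.5 kcal/mol, both in electronic energy in the gas phase.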